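The problem as set: an imine and a ketene combine as `[H]/N=[CH:1]\CC(C)N.O=[C:3]=[CH2:7]>>[H]/N=[C:1](\CC(C)N)[C:3](=O)[CH3:7]`. How high is the barrier of this step, and which of the two bonds to the moving hydrogen, C1-H1 or C7-H1, has come further at the transition state? The convention for the answer: barriers are counted from the separate reactants, each as the data set optimised it on its own; unless something else is named they are given in electronic energy, in the gas phase, at B3LYP-D3/TZVP. The RGD1 data set reports no path followed from this saddle point at a DFT level; it assigned the saddle point to this reaction with a trained classifier; the energies, at B3LYP-D3/TZVP, are the set's own, and the bond orders and charges are ours, at B3LYP-D3(BJ)/def2-SVP on the set's geometries.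

Which bonds change? In the reactants, C1 is the imine carbon and carries H1, while C3 is the middle carbon of the ketene, double-bonded both to oxygen and to the methylene carbon C7. In the product, C1 carries an acetyl group. C3-C1 forms, C1-H1 breaks, and C7-H1 forms, which turns the methylene end into a methyl group. C7-C3 drops to a single bond.

What kind of transition state does this call for? The four reacting atoms C1, C3, C7 and H1 close a ring of four atoms. The structures show nothing else that could hand the hydrogen over.

How high should the barrier be, judged from the structures alone? The forecaster reasoned that the hydrogen has to move directly across this small ring, with poor overlap between the breaking and forming bonds. It reasoned further that the hydrogen on C1 is not acidic and that the amino group of the side chain is too remote to help. The forecaster concluded that the barrier should be that of an uncatalysed four-centre hydrogen transfer to a ketene.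

For this case the calculation gives a 62.4 kcal/mol barrier in electronic energy at B3LYP-D3/TZVP in the gas phase (above the separate reactants, each as the data set optimised it on its own). On the barrier: the blind forecast of 38.0 kcal/mol for the barrier in electronic energy at B3LYP-D3/TZVP in the gas phase (above the separate reactants, each as the data set optimised it on its own) came out 24.4 kcal/mol too low.

What lies on the product side? The calculation gives a -29.1 kcal/mol reaction energy in electronic energy at B3LYP-D3/TZVP in the gas phase (between the molecules of the two sides, each as the data set optimised it on its own). For the way back it gives a reverse barrier of 91.6 kcal/mol in electronic energy at B3LYP-D3/TZVP in the gas phase (above the product as the data set optimised it on its own).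

Where does the hydrogen sit at the saddle point? The forecaster pictured H1 roughly in the middle of its transfer, and it expected the hydrogen to be slightly closer to C1 than to C7.

The saddle point shows C7-H1 at 1.58 Å and C3-C1 at 1.88 Å and C1-H1 at 1.41 Å at the transition state. On the breaking bond: the forecast of 1.40 Å for C1-H1 came out 0.01 Å too short, which counts as a hit. On the forming bond to hydrogen: the forecast of 1.45 Å for C7-H1 came out 0.13 Å too short, which counts as a hit.

How far has each bond to hydrogen changed in electronic terms? Lengths of different bonds do not compare directly, and bond orders serve here; charges are IAO charges and bond orders are Wiberg bond orders in the IAO basis, at B3LYP-D3(BJ)/def2-SVP on the data set's geometries. The calculation gives a bond order of 0.35 for C1-H1 at the transition state and a bond order of 0.30 for C7-H1. As shares of the change between reactant and product: C1-H1 has made 62% of its change in bond order, and C7-H1 has made 32% of its change in bond order. On these two bonds: at the transition state, C7-H1 is less advanced than C1-H1.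

What of the carbon skeleton of the ring? The calculation gives a bond order of 0.49 for C3-C1 at the transition state and a bond order of 1.35 for C7-C3. Over the whole ring, on average the three forming and breaking bonds stand at 49% of their change in bond order, and this is a central transition state.

What does the hydrogen look like between its two carbons? The charges show H1 with a charge of 0.25 e at the transition state and C7 with a charge of -0.44 e.

The answer: a barrier of 62.4 kcal/mol in electronic energy at B3LYP-D3/TZVP in the gas phase (above the separate reactants, each as the data set optimised it on its own); C1-H1 further along than C7-H1 at the transition state.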